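Question: for the transfer of two hydrogens that turns `C=C[CH:5]([OH:6])C[C:3](C)=[O:7]` into `C=CC(=O)CC(C)O`, how does the barrier differ from one level of theory to another?

At the saddle point the reacting atoms form a ring of six atoms: C5, H5, C3, O7, H6 and O6. The labelled reaction is `C=C[CH:5](C[C:3](C)=[O:7])[OH:6]>>C=C[C:5](C[CH:3](C)[OH:7])=[O:6]`. In the reactant C5 carries the vinyl group, the hydrogen H5 and the hydroxyl oxygen O6, which holds H6. A methylene group joins C5 to C3, the carbonyl carbon that bears a methyl group and the oxygen O7. In the product the two functions have changed places. C5-H5 breaks and C3-H5 forms, which moves one hydrogen from carbon to carbon. O6-H6 breaks and O7-H6 forms, which moves the other hydrogen from oxygen to oxygen. C5-O6 rises to a double bond, and C3-O7 drops to a single bond. The carbon chain and the vinyl group stay as they are drawn.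

Two bonds to hydrogen are given up and two are made within one step, and the alcohol and the ketone merely swap their carbons. How high is the saddle point above the reactant? How far does that height depend on the level at which the energy is evaluated? An energy needs its convention stated once: the level is B3LYP-D3(BJ)/def2-SVP in the gas phase and the energies are given in electronic energy, unless something else is named; a barrier is counted from the minimum at the reactant end of the path. The saddle point and the minima on both sides were optimised at that level, and every other level is a single point on those structures.

The shifts come before the barriers. With the dispersion term left out of the geometry's own level, in electronic energy in the gas phase, the change from B3LYP-D3(BJ)/def2-SVP to B3LYP/def2-SVP//B3LYP-D3(BJ)/def2-SVP moves the barrier, counted from the minimum at the reactant end of the path, by 0.8 kcal/mol, which counts as about the same. Next in the sequence of levels, in electronic energy in the gas phase, the change from B3LYP-D3(BJ)/def2-SVP to M06-2X/def2-TZVP//B3LYP-D3(BJ)/def2-SVP raises the barrier, counted from the minimum at the reactant end of the path, by 4.6 kcal/mol. For the remaining level, in electronic energy in the gas phase, the change from B3LYP-D3(BJ)/def2-SVP to ωB97M-V/def2-TZVP//B3LYP-D3(BJ)/def2-SVP raises the barrier, counted from the minimum at the reactant end of the path, by 4.6 kcal/mol.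

The barriers themselves stand in the same sequence: with the saddle point and the minima on both sides kept as optimised at B3LYP-D3(BJ)/def2-SVP, the barrier in electronic energy above the minimum at the reactant end of the path in the gas phase comes to 53.4 kcal/mol at B3LYP-D3(BJ)/def2-SVP, 54.1 kcal/mol at B3LYP/def2-SVP, 58.0 kcal/mol at M06-2X/def2-TZVP and 58.0 kcal/mol at ωB97M-V/def2-TZVP.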